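`C/[CH:3]=[C:7](\C)C[NH:6][CH:2]=O`

The bonds to make are C2-C3 and N6-C7, and the bond to break is N6-C2, in the reaction `C/[CH:3]=[C:7](\C)C[NH:6][CH:2]=O>>C[CH:3]([CH:2]=O)[C:7]1(C)C[NH:6]1`. The class of this step gathers steps that start from one molecule, drawn from two public data sets and recomputed alike, in each of which, as here, a carbon-carbon bond forms, a carbon-nitrogen bond forms, a carbon-nitrogen bond breaks and a carbon-carbon double bond becomes a single bond. In the steps of one class the same bonds change and the same ones share an atom; the members have at most 10 non-hydrogen atoms. The reactant is a secondary formamide: N6 carries a hydrogen, the formyl carbon C2 and a methylene group, and C2 carries a hydrogen and the carbonyl oxygen. The methylene group joins N6 to C7, an alkene carbon that also carries a methyl group. C7 is double-bonded to C3, which carries a methyl group and a hydrogen. C7-C3 drops to a single bond. At the saddle point the reacting atoms C2, C3, C7 and N6 form a ring of four atoms. New in the product, `C[CH:3]([CH:2]=O)[C:7]1(C)C[NH:6]1`, is an aziridine, a three-membered ring of N6, C7 and the methylene carbon. C7 is now a ring carbon bearing the methyl group and C3 as its substituents outside the ring. C3 now bears C2, an aldehyde carbon, beside its methyl group and its hydrogen, and N6 bears one hydrogen outside the ring. Geometries from B3LYP-D3(BJ)/def2-SVP; on them electronic energies in the gas phase, barriers from the minimum at the reactant end of the path. The barrier of this step: 71.7 kcal/mol at B3LYP-D3(BJ)/def2-SVP; 69.8 kcal/mol at ωB97M-V/def2-TZVP; the move, -1.9 kcal/mol. Among the 182 steps of its class computed alike the median move is -1.7 kcal/mol; between -3.8 kcal/mol and +2.4 kcal/mol lie eight of ten: this step lies inside that span. A median move of -1.7 kcal/mol is less than the scatter around it: the allowance counts for more than the median; take the barrier at B3LYP-D3(BJ)/def2-SVP of a next step computed alike and add the median of its class; the barrier at ωB97M-V/def2-TZVP should lie within 4.1 kcal/mol of that: it held in eight of ten or more of these steps. Two distances for this step: 1.9 kcal/mol between its barriers at B3LYP-D3(BJ)/def2-SVP and at ωB97M-V/def2-TZVP as they stand, 0.2 kcal/mol once the median is added (70.0 kcal/mol): the latter is within the allowance. The 182 steps counted include this step.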